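`COC(=O)[C@@H]1[C@@H]([N+](=O)[O-])[C@H:4]2[CH:3]=[N:7][C@:6]1(C)[N:1]=[N:2]2`

Look first at what sits around the reacting atoms as drawn. C6 carries a methyl group and is bonded to N1 and N7, and the carbon next to it carries the ester group. C4 carries a hydrogen and is bonded to N2 and C3, and the carbon next to it carries the nitro group. The step runs like this: `COC(=O)[C@@H]1[C@@H]([N+](=O)[O-])[C@H:4]2[CH:3]=[N:7][C@:6]1(C)[N:1]=[N:2]2>>COC(=O)[C@@H]1[C@@H]([N+](=O)[O-])[CH:4]=[CH:3][N:7]=[C:6]1C.[N:2]#[N:1]`.

As drawn, from left to right, this step is a retro-Diels-Alder loss of dinitrogen from the bicyclic adduct of an azine and an alkene.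

What has to happen? C6-N1 and N2-C4 break, and N1 and N2 leave as dinitrogen, with N1-N2 rising to a triple bond. In the remaining ring, C4-C3 rises to a double bond, C6-N7 rises to a double bond, and C3-N7 drops to a single bond. That ring has six atoms, with the ester and nitro groups on neighbouring carbons.

How high is the barrier to all this? And how does that number move when you quote a different kind of energy?

You need a convention before any number: barriers are counted from the reactant at its lowest located minimum; unless something else is named they are given in electronic energy, in the gas phase, at ωB97M-V/def2-TZVP//B3LYP-D3(BJ)/def2-SVP. The calculation gives a barrier of 9.6 kcal/mol in electronic energy above the reactant at its lowest located minimum at ωB97M-V/def2-TZVP//B3LYP-D3(BJ)/def2-SVP in the gas phase.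

Now bring in the vibrations, and the step shows a barrier of 7.8 kcal/mol in electronic energy with zero-point energy above the reactant at its lowest located minimum at ωB97M-V/def2-TZVP//B3LYP-D3(BJ)/def2-SVP in the gas phase. Seen as a shift, going from electronic energy to electronic energy with zero-point energy at B3LYP-D3(BJ)/def2-SVP in the gas phase lowers the barrier, counted from the reactant at its lowest located minimum, by 1.8 kcal/mol. Next comes a barrier of 8.1 kcal/mol in enthalpy above the reactant at its lowest located minimum at ωB97M-V/def2-TZVP//B3LYP-D3(BJ)/def2-SVP in the gas phase. As a shift, going from electronic energy to enthalpy at B3LYP-D3(BJ)/def2-SVP in the gas phase lowers the barrier, counted from the reactant at its lowest located minimum, by 1.5 kcal/mol.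

What do you quote for a rate? The free energy of activation is the difference in Gibbs free energy between the saddle point and the reactant, the quantity that enters the rate constant of a step.

Here the saddle point stands at a barrier of 7.5 kcal/mol in free energy (harmonic, 1 atm) above the reactant at its lowest located minimum at ωB97M-V/def2-TZVP//B3LYP-D3(BJ)/def2-SVP in the gas phase. Put as a shift, going from electronic energy to free energy (harmonic, 1 atm) at B3LYP-D3(BJ)/def2-SVP in the gas phase lowers the barrier, counted from the reactant at its lowest located minimum, by 2.1 kcal/mol.

And the softest vibrations? Their treatment brings you to a barrier of 7.6 kcal/mol in free energy (low modes after Grimme, 1 atm) above the reactant at its lowest located minimum at ωB97M-V/def2-TZVP//B3LYP-D3(BJ)/def2-SVP in the gas phase. The shift reads this way: going from electronic energy to free energy (low modes after Grimme, 1 atm) at B3LYP-D3(BJ)/def2-SVP in the gas phase lowers the barrier, counted from the reactant at its lowest located minimum, by 2.0 kcal/mol.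

That leaves the standard state. Move it, and the harmonic route shows a barrier of 7.5 kcal/mol in free energy (harmonic, 1 M) above the reactant at its lowest located minimum at ωB97M-V/def2-TZVP//B3LYP-D3(BJ)/def2-SVP in the gas phase. The other route shows a barrier of 7.6 kcal/mol in free energy (low modes after Grimme, 1 M) above the reactant at its lowest located minimum at ωB97M-V/def2-TZVP//B3LYP-D3(BJ)/def2-SVP in the gas phase.

Where does the step lead?

The step has a reaction energy of -38.0 kcal/mol in electronic energy between the minima at the two ends of the path at B3LYP-D3(BJ)/def2-SVP in the gas phase.

The path shows a reaction energy of -39.3 kcal/mol in electronic energy between the minima at the two ends of the path at ωB97M-V/def2-TZVP//B3LYP-D3(BJ)/def2-SVP in the gas phase.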